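Which groups sit on the reacting atoms? An oxazole ring, a vinyl group and an ether oxygen share one carbon, and that oxygen carries a second vinyl group: `c1coc([C@@H:1]([O:3][CH:6]=[CH2:9])[CH:5]=[CH2:2])n1>>c1coc(/[CH:1]=[CH:5]\[CH2:2][CH2:9][CH:6]=[O:3])n1`.

The step drawn here, read from left to right, is a Claisen-type [3,3]-sigmatropic rearrangement of an allyl vinyl or allyl aryl ether, sulfide or amine.

What is each molecule? The reactant is an ether. Its carbon C1 is drawn as a stereocentre and bears one hydrogen, O3, C5 and the oxazole ring, which it joins at the ring carbon between oxygen and nitrogen. C5 is double-bonded to C2, a methylene end. O3 is bonded to C6, which is double-bonded to C9, the other methylene end. The product is an open-chain aldehyde. C6 and O3 make up its aldehyde group, and a chain through C9 and C2 links that group to C5. C5 is double-bonded to C1, which bears the oxazole ring, and this alkene is drawn cis.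

Which bonds change? C9-C2 forms and joins the two methylene ends, and O3-C1 breaks. C6-O3 rises to a double bond, as does C1-C5. C9-C6 drops to a single bond, as does C5-C2.

What shape do the reacting atoms take? At the saddle point they form a ring of six atoms, a boat.

One level serves throughout, B3LYP-D3(BJ)/def2-SVP, and the energies are electronic; every structure stays as optimised in the gas phase; a solvent model changes the energy alone; as its zero a barrier has the reactant at its lowest located minimum. This step has a barrier of 24.1 kcal/mol in the gas phase and one of 23.8 kcal/mol in a conductor-like polarizable continuum model of acetonitrile; the shift with the change of medium is -0.3 kcal/mol. Looking at all 2,229 counted steps of this class, this change of medium moves the barrier by -1.2 kcal/mol in the median; -2.1 kcal/mol to -0.2 kcal/mol covers eight of ten steps; this step, itself counted, lies within that span. As for a further step of this class, the barrier in the gas phase less 1.2 kcal/mol serves as the estimate of the one in the conductor-like model of acetonitrile; that estimate has a margin of 1.0 kcal/mol (so far does the span reach from its median); the margin is as wide as the shift scatters in the class and says nothing of a model's accuracy; more than half of the median shift is margin here (1.0 kcal/mol of 1.2 kcal/mol): the direction carries to a further step, the size much less so. With this step's own numbers the rule reads 24.1 kcal/mol less 1.2 kcal/mol, or 22.9 kcal/mol, while the conductor-like model of acetonitrile gives 23.8 kcal/mol; the gap, 0.9 kcal/mol, lies inside the margin; with nothing taken off the gap would be 0.3 kcal/mol: on this step the rule does worse than leaving the barrier as it is. B3LYP-D3(BJ)/def2-SVP puts this step's gas-phase barrier too low: on the same geometries ωB97M-V/def2-TZVP gives 33.8 kcal/mol.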